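The forecaster's first thought on seeing `FC(F)(F)C[C:8](CC(F)(F)F)=[S:9].C[C:5](=[O:7])[O:10][OH:6]>>FC(F)(F)C[C:8](CC(F)(F)F)=[S:9]=[O:6].C[C:5]([OH:7])=[O:10]` was that S9 would act as the nucleophile and that O6 would act as the electrophile. The step drawn here, read from left to right, is an oxidation of a thiocarbonyl compound at sulfur to a sulfine (a thiocarbonyl oxide) by a peracid. Partner A is `FC(F)(F)C[C:8](=[S:9])CC(F)(F)F`, which bears C8 and S9, and partner B is `C[C:5](=[O:7])[O:10][OH:6]`, which bears H6, C5, O6, O7 and O10.

What does the drawing itself settle? C8 carries S9 and two methylene groups, each capped by a trifluoromethyl group. C5 carries a methyl group, O7 and O10, and O10 is joined to O6, which bears H6. Two bonds form, S9-O6 and H6-O7, and two break, O6-H6 and O6-O10. C5-O7 drops to a single bond, and O10-C5 rises to a double bond. The drawing leaves two things open: the height of the barrier and the look of the transition state.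

How hard should the step be? The forecaster reasoned that the two trifluoromethyl groups would pull electron density inductively away from the thiocarbonyl. It expected S9 to be a poorer donor for that reason, and it expected the barrier to go up. The forecaster argued that thiocarbonyl sulfur would still be strongly nucleophilic. It also expected a strongly exothermic reaction, and it concluded that these two points should keep the barrier in check.

Where should the saddle point lie? The forecaster inferred that a strongly downhill step at a soft sulfur should reach its transition state early. It expected O6-O10 to be appreciably stretched and still far from broken. H6 was expected to belong essentially to O6 with only a slight elongation toward O7. The forecaster pictured the proton shift as lagging behind the oxygen-oxygen cleavage.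

Each of these claims needs its own test, and the geometry comes first. How far has the peroxide link stretched at the saddle point? The path opens with an O6-O10 distance of 1.43 Å at the reactant end of the path, and then comes an O6-O10 distance of 1.85 Å at the transition state. The forecast of 1.85 Å for O6-O10 proved exactly right, which counts as a hit.

And what has the proton done? In the calculation the path opens with an O6-H6 distance of 0.99 Å at the reactant end of the path, and then comes an O6-H6 distance of 1.02 Å at the transition state. The forecast of 1.02 Å for O6-H6 proved exactly right, which counts as a hit.

What about the two bonds that have yet to form? The optimised structure has an S9-O6 distance of 2.08 Å and an H6-O7 distance of 1.61 Å. The end of the path brings an S9-O6 distance of 1.51 Å at the product end of the path and an H6-O7 distance of 0.99 Å.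

Distances alone give no common scale for bonds of different kinds, and a second measure is needed. By bond order is meant the Wiberg bond order in the IAO basis, by charge the IAO charge, at B3LYP-D3(BJ)/def2-SVP. What do the four bonds look like on that measure? The computed values are a bond order of 0.49 for S9-O6 at the transition state and a bond order of 0.16 for H6-O7, with a bond order of 0.69 for O6-H6 and a bond order of 0.49 for O6-O10 for the two bonds that break.

How far has each bond come on its own way? O6-O10 has made 50% of its change in bond order, and S9-O6 has made 40% of its change in bond order. H6-O7 has made 16% of its change in bond order, and O6-H6 has made 11% of its change in bond order. On average the four forming and breaking bonds stand at 29% of their change in bond order. The blind forecast that the transition state would be early holds: the saddle point is early. Along the path the bonds change in one stage.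

Where has the charge gone by this point? For S9 the calculation has a charge of 0.02 e on S9 at the reactant end of the path and a charge of 0.34 e on S9 at the transition state. For O10 the same two points carry a charge of -0.17 e on O10 at the reactant end of the path and a charge of -0.35 e on O10 at the transition state.

That leaves the energy, and its terms must be fixed before any value can be read. Energies are given in electronic energy at ωB97M-V/def2-TZVP//B3LYP-D3(BJ)/def2-SVP in the gas phase and a barrier is counted from the separated molecules, unless something else is named. What does the whole step amount to? Across it stands a -52.2 kcal/mol reaction energy at ωB97M-V/def2-TZVP//B3LYP-D3(BJ)/def2-SVP in the gas phase, in electronic energy, between the separate, relaxed molecules of the two sides.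

What does it cost to bring the two partners into the geometry of the saddle point? The electronic distortion energy of partner B at B3LYP-D3(BJ)/def2-SVP in the gas phase, 27.7 kcal/mol, is larger than that of partner A, 0.4 kcal/mol. The 0.4 kcal/mol of electronic energy to distort partner A, the 27.7 kcal/mol of electronic energy to distort partner B and the electronic interaction energy of -19.5 kcal/mol between them add up to the barrier of 8.6 kcal/mol in electronic energy above the separated molecules at B3LYP-D3(BJ)/def2-SVP in the gas phase.

Can one functional be trusted for the height on its own? Several have to be set side by side. The barrier in electronic energy above the separated molecules in the gas phase, always with the saddle point and the minima on both sides as optimised at B3LYP-D3(BJ)/def2-SVP, comes to 8.6 kcal/mol at B3LYP-D3(BJ)/def2-SVP, 12.2 kcal/mol at PBE0-D3(BJ)/def2-TZVP, 19.7 kcal/mol at ωB97X-D/def2-SVP, 19.5 kcal/mol at ωB97X-D/def2-TZVP and 20.1 kcal/mol at ωB97M-V/def2-TZVP. The blind forecast of 13.0 kcal/mol for the barrier in electronic energy above the separated molecules at ωB97M-V/def2-TZVP//B3LYP-D3(BJ)/def2-SVP in the gas phase proved 7.1 kcal/mol too low.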